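How high is the barrier for `Fc1c[n:9][c:8]([N:5]=[N+:1]=[N-:2])s1>>Fc1c[n:9]2[n:2][n:1][n:5][c:8]2s1`, and what does the transition state of this step look like?

The forecaster pictured the azide on C8 bending back until its end nitrogen N2 could reach the ring nitrogen N9.

As drawn, from left to right, this step is an azide-tetrazole ring closure.

Let me walk you through the drawing before we go on. In the reactant `[N-:2]=[N+:1]=[N:5][c:8]1[n:9]cc(F)s1`, the ring holds a sulfur, N9, C8 and two further carbons, one of which bears the fluorine. C8 sits between N9 and the sulfur and carries the chain of three nitrogens. N5 is bonded to C8, N1 stands in the middle with the formal positive charge, and N2 at the end carries the formal negative charge. In the product `Fc1c[n:9]2[n:2][n:1][n:5][c:8]2s1`, the atoms N9, C8, N5, N1 and N2 make up a second ring, fused to the old ring along C8-N9. The new bond N9-N2 closes that ring.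

Now back to what the forecaster made of this. The forecaster expected the main cost to be the bending of the linear azide. It reasoned that the ring would give up some of its own stabilisation on the way. It argued that the sulfur and the fluorine would make the lone pair on N9 slightly less available, and that this would raise the barrier slightly. The forecaster thought the gain from the new ring would come late and would help the transition state very little. The forecaster guessed a figure for the barrier from these costs. It also guessed a length for N9-N2 at the transition state. The forecaster pictured the azide clearly bent at that point, with formation of the new bond somewhat advanced. It concluded that the transition state would be central, roughly midway along the path.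

With the reasoning laid out, we can turn to the calculation and take one thing at a time. Start with the height of the climb, and with the terms in which it is given: barriers are counted from the minimum at the reactant end of the path; unless something else is named they are given in free energy (harmonic, 1 atm), in the gas phase, at ωB97M-V/def2-TZVP//B3LYP-D3(BJ)/def2-SVP.

For this ring closure the calculation gives a barrier in free energy (harmonic, 1 atm) above the minimum at the reactant end of the path at ωB97M-V/def2-TZVP//B3LYP-D3(BJ)/def2-SVP in the gas phase that comes to 22.1 kcal/mol. The blind forecast of 24.0 kcal/mol for the barrier in free energy (harmonic, 1 atm) above the minimum at the reactant end of the path at ωB97M-V/def2-TZVP//B3LYP-D3(BJ)/def2-SVP in the gas phase lies 1.9 kcal/mol over the calculated value and counts as a hit.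

Before we leave the energies, the step as a whole comes with a 1.4 kcal/mol reaction energy in free energy (harmonic, 1 atm) between the minima at the two ends of the path at ωB97M-V/def2-TZVP//B3LYP-D3(BJ)/def2-SVP in the gas phase.

The saddle point has a single imaginary frequency of 297i cm-1, and along the path the bonds change in one stage.

Next comes the new bond. The closed ring has N9-N2 at 1.35 Å at the product end of the path, and the saddle point has N9-N2 at 1.93 Å at the transition state. The forecast of 2.05 Å for N9-N2 is 0.12 Å longer than the calculated value and counts as a hit.

To look at the electrons, we need one more convention: bond orders are Wiberg bond orders in the IAO basis and charges are IAO charges, at B3LYP-D3(BJ)/def2-SVP.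

Take the two atoms of the new bond in turn. The ring nitrogen carries -0.31 e on N9 at the reactant end of the path and -0.20 e on N9 at the transition state. The end of the azide carries -0.11 e on N2 at the reactant end of the path and -0.04 e on N2 at the transition state.

Now the bonds at the saddle point. The new bond shows a bond order of 0.50 for N9-N2, and N9-N2 has covered 40% of the way to its product bond order. Around it, the calculation has a bond order of 1.24 for C8-N5, a bond order of 2.07 for N1-N2 and a bond order of 1.47 for C8-N9.

Where on the path does that put the saddle point? The blind forecast that the transition state would be central does not hold: the saddle point is early.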